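A: One starting structure, `C/[CH:5]=[CH:3]/[CH2:7][CH2:4]/[CH:1]=[CH:9]/c1cccc(Cl)c1`, and two rival paths leading away from it. Read the chain from C5: C5 is double-bonded to C3, then come the methylene carbons C7 and C4, then C1, double-bonded to C9. C5 carries the methyl group and C9 carries the chlorophenyl ring.

B: Which bonds change on each path?

A: The same ones on both. C5-C9 forms between the two substituted alkene ends, and C7-C4 breaks between the two methylene carbons. C3-C7 rises to a double bond, C4-C1 rises to a double bond, C5-C3 drops to a single bond and C1-C9 drops to a single bond. The reacting atoms form a ring of six atoms at the transition state.

B: Then the bond list leaves the two paths undivided. What does divide them?

A: Their shape, and each path goes by that name. At the saddle point of the boat path the six ring atoms lie roughly as in the boat form of cyclohexane, and at that of the chair path roughly as in the chair form. The ends differ as well: the boat path leads to `[CH2:7]=[CH:3][C@H:5](C)[C@@H:9]([CH:1]=[CH2:4])c1cccc(Cl)c1` and the chair path to `[CH2:7]=[CH:3][C@@H:5](C)[C@@H:9]([CH:1]=[CH2:4])c1cccc(Cl)c1`, two structures drawn with opposite configuration at C5.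

B: That leaves three questions. How far have the bonds come at each transition state, how high is each barrier, and what sets the two saddle points apart?

A: Take the boat path. Progress along a bond needs a yardstick: by bond order is meant the Wiberg bond order in the IAO basis, by charge the IAO charge, at B3LYP-D3(BJ)/def2-SVP. In the calculation, C5-C9 has covered 36% of the way to its product bond order at the boat transition state, and C7-C4 has covered 73% of the way to its product bond order.

B: And the chair path?

A: Here C5-C9 has covered 45% of the way to its product bond order at the chair transition state, and C7-C4 has covered 65% of the way to its product bond order.

B: Now the heights. Where do the two saddle points stand?

A: Energies are given in electronic energy at ωB97M-V/def2-TZVP//B3LYP-D3(BJ)/def2-SVP in the gas phase and a barrier is counted from the reactant at its lowest located minimum, unless something else is named. For this pair of saddle points, from the chair path to the boat path the barrier in electronic energy above the reactant at its lowest located minimum at ωB97M-V/def2-TZVP//B3LYP-D3(BJ)/def2-SVP in the gas phase goes up by 8.2 kcal/mol, from 39.1 kcal/mol to 47.3 kcal/mol. The chair path is favoured over the boat path, of the paths computed.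

B: What about the far ends of the two paths, each product set against the reactant?

A: The reaction energy in electronic energy between the reactant and the product, each at its lowest located minimum at ωB97M-V/def2-TZVP//B3LYP-D3(BJ)/def2-SVP in the gas phase on the chair path, 4.9 kcal/mol, and that on the boat path, 4.7 kcal/mol, are about the same.

B: Back to the transition states, one bond at a time. How do they compare on the new bond?

A: For the forming bond, the share of its change in bond order that C5-C9 has made at the chair transition state, 45%, is larger than that at the boat transition state, 36%.

B: And the bond that is being lost?

A: For that one, the share of its change in bond order that C7-C4 has made at the boat transition state, 73%, is larger than that at the chair transition state, 65%.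

B: Inside the boat transition state, how do those two bonds stand against each other?

A: Computed, C7-C4 is further along than C5-C9 at the boat transition state.

B: Where along the path do the saddle points lie?

A: The transition state is central in both paths.

B: And the charges on the ring atoms?

A: The two paths are about the same in the charge on C5, the charge on C7, the charge on C4 and the charge on C9, all at the transition state.

B: One last look: what do the two barriers come to at the level used for the geometries?

A: The barrier in electronic energy above the reactant at its lowest located minimum at B3LYP-D3(BJ)/def2-SVP in the gas phase on the chair path, 33.6 kcal/mol, is lower than that on the boat path, 39.2 kcal/mol.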